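A forecaster approaching this case could see the structures, the bonds that change, the level, the medium and the question asked. It could see no number of the calculation: no energy, no length, no bond order and no charge. The reaction as drawn is `C[N-:5][N+:2]#[C:4]c1ccccc1.CS[C:6]#[CH:1]>>CS[c:6]1[c:4](-c2ccccc2)[n:2][n:5](C)[cH:1]1`. The step drawn here, read from left to right, is a 1,3-dipolar cycloaddition of a nitrile imine to an alkyne. Partner A is `C[N-:5][N+:2]#[C:4]c1ccccc1`, which bears N2, C4 and N5, and partner B is `[CH:1]#[C:6]SC`, which bears C1 and C6.

The drawing supplies the starting point. In partner A, C4 carries the phenyl group and is triple-bonded to N2, which bears a formal positive charge. N5 bears the methyl group and a formal negative charge. In partner B, C6 carries the methylthio group and is triple-bonded to C1, which carries the one hydrogen of the alkyne end. The bonds that form are C4-C6 and N5-C1, and none is drawn as breaking. The product is drawn with a five-membered ring that has two adjacent nitrogen atoms, and the phenyl, methylthio and methyl groups all stand on that ring. From the structures alone, a reader has to judge how high the barrier stands, how long the forming bonds are at the transition state, and where along the path that state lies.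

The forecaster reasoned that a dipole of this type should be a high-energy species, ready to react with alkynes. It thought that the phenyl group on C4 would slightly temper that reactivity. It judged that the methylthio group would leave the alkyne neither strongly activated nor deactivated. The forecaster concluded with one figure for the barrier above the complex of the two partners. The forecaster reasoned that turning two pi bonds into two sigma bonds should release much energy. It expected an early transition state with both forming bonds still long. The forecaster argued that C4 should be the more reactive terminus of the dipole and that C6 should be the carbon best able to accept charge. It expected C4-C6 to be the shorter forming bond and expected N5-C1 to be the longer. It guessed a length for each.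

The calculation now takes over, and one convention applies throughout: unless the sentence names something else, read every energy as electronic energy at ωB97M-V/def2-TZVP on geometries from B3LYP-D3(BJ)/def2-SVP in the gas phase and every barrier as measured from the complex of the two partners. For the separate molecules, the calculation places the HOMO of partner A at -5.8 eV at B3LYP-D3(BJ)/def2-SVP, along with the LUMO of partner A at -1.4 eV at B3LYP-D3(BJ)/def2-SVP. The other molecule has the HOMO of partner B at -6.2 eV at B3LYP-D3(BJ)/def2-SVP and the LUMO of partner B at -0.1 eV at B3LYP-D3(BJ)/def2-SVP. The gap from the HOMO of partner B to the LUMO of partner A at B3LYP-D3(BJ)/def2-SVP, 4.7 eV, is smaller than the gap from the HOMO of partner A to the LUMO of partner B at B3LYP-D3(BJ)/def2-SVP, 5.7 eV.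

The path itself comes next. The path runs in one stage, and its saddle point has a single imaginary frequency of 321i cm-1. The climb to that saddle point comes out as a barrier of 9.6 kcal/mol at ωB97M-V/def2-TZVP//B3LYP-D3(BJ)/def2-SVP in the gas phase, in electronic energy, above the complex of the two partners. The blind forecast of 10.0 kcal/mol for the barrier in electronic energy above the complex of the two partners at ωB97M-V/def2-TZVP//B3LYP-D3(BJ)/def2-SVP in the gas phase lies 0.4 kcal/mol over the calculated value and counts as a hit. For the step as a whole, the computed figure is a -107.9 kcal/mol reaction energy at ωB97M-V/def2-TZVP//B3LYP-D3(BJ)/def2-SVP in the gas phase, in electronic energy, between the minima at the two ends of the path.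

Now the geometry of the saddle point. The optimised structure has C4-C6 measuring 2.48 Å at the transition state. The forecast of 2.25 Å for C4-C6 is 0.23 Å shorter than the calculated value. On the nitrogen side, the calculation has N5-C1 measuring 2.28 Å. The forecast of 2.45 Å for N5-C1 is 0.17 Å longer than the calculated value. The guess that C4-C6 would be the shorter forming bond does not hold: it is the longer of the two. The product has C4-C6 measuring 1.44 Å at the product end of the path and N5-C1 measuring 1.36 Å. The motion across the saddle point divides between the two bonds: C4-C6 makes up 43% of the stretching of the two forming bonds in the imaginary mode, and N5-C1 makes up 57% of the stretching of the two forming bonds in the imaginary mode.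

The electronic state of the saddle point needs a definition: the bond orders are of Wiberg's kind, in the IAO basis and the charges are IAO charges, at B3LYP-D3(BJ)/def2-SVP. Between the molecules, partner A has given up 0.10 e of charge at the transition state, and partner B has taken up 0.10 e of charge at the transition state. At the carbon terminus of the dipole, the calculation pairs -0.06 e on C4 at the reactant end of the path with 0.02 e on C4 at the transition state. The nitrogen terminus has -0.26 e on N5 at the reactant end of the path and -0.19 e on N5 at the transition state.

The bonds themselves complete the account. The saddle point carries a C4-C6 bond order of 0.19 and an N5-C1 bond order of 0.23. Among the drawn multiple bonds, the same structure has a C4-N2 bond order of 2.07 and a C6-C1 bond order of 2.55. C4-C6 has made 15% of its change in bond order, and N5-C1 has made 18% of its change in bond order. On average the two forming bonds stand at 16% of their change in bond order. At the transition state, N5-C1 and C4-C6 are about equally far along. As for the position of the saddle point along the path, the blind forecast that the transition state would be early holds: the saddle point is early.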